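Start with what the drawing guarantees. The ring of `N#CC[C@H:3]1[CH:6]=[CH:7][CH2:4][S:8]1(=O)=O` has five atoms: S8, C3, C6, C7 and C4. S8 carries two oxo oxygens. C3 carries a cyanomethyl group and one hydrogen, and C4 is a plain methylene. C6 and C7, the double-bonded pair, lie between those two carbons. So the two carbons bonded to sulfur are not alike.

What has to change? Set the two sides beside each other: `N#CC[C@H:3]1[CH:6]=[CH:7][CH2:4][S:8]1(=O)=O>>N#CC/[CH:3]=[CH:6]\[CH:7]=[CH2:4].O=[S:8]=O`. C3-S8 breaks and C4-S8 breaks, and the sulfur leaves as `O=S=O`. C3-C6 rises to a double bond, C7-C4 rises to a double bond, and C6-C7 drops to a single bond. That gives the diene `[CH2:4]=[CH:7]/[CH:6]=[CH:3]\CC#N`, with the cyanomethyl group still on C3.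

How high is the saddle point between these two sides? A sceptic first asks what such a number stands on. The saddle point and the minima on both sides were optimised at B3LYP-D3(BJ)/def2-SVP, in gas phase. Every other level named here is a single point on those geometries. So a second question opens beside the first: how much does the barrier depend on the level that is asked, and in which direction?

What follows is electronic energy at B3LYP-D3(BJ)/def2-SVP in the gas phase wherever nothing else is named, with each barrier counted from the reactant at its lowest located minimum. Take the shifts before the barriers, starting with the level that differs from the geometries' own in both its name and its basis set. Set against B3LYP-D3(BJ)/def2-SVP, M06-2X/6-31G(d)//B3LYP-D3(BJ)/def2-SVP raises the barrier, counted from the reactant at its lowest located minimum, by 10.9 kcal/mol, both in electronic energy in the gas phase. Next come two levels that share one functional, with the basis set as the difference between them. Set against B3LYP-D3(BJ)/def2-SVP, ωB97X-D/6-311+G(d,p)//B3LYP-D3(BJ)/def2-SVP raises the barrier, counted from the reactant at its lowest located minimum, by 10.2 kcal/mol, both in electronic energy in the gas phase. Set against B3LYP-D3(BJ)/def2-SVP, ωB97X-D/def2-SVP//B3LYP-D3(BJ)/def2-SVP raises the barrier, counted from the reactant at its lowest located minimum, by 9.2 kcal/mol, both in electronic energy in the gas phase.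

A shift says nothing yet about the height itself, so the barriers have to be asked for level by level, in the same order. On the geometries optimised at B3LYP-D3(BJ)/def2-SVP, the saddle point's and those of the minima on both sides, the barrier in electronic energy above the reactant at its lowest located minimum in the gas phase comes to 25.0 kcal/mol at B3LYP-D3(BJ)/def2-SVP, 36.0 kcal/mol at M06-2X/6-31G(d), 35.2 kcal/mol at ωB97X-D/6-311+G(d,p) and 34.2 kcal/mol at ωB97X-D/def2-SVP.

What energy lies between the two sides of the step, once the diene and `O=S=O` stand apart? The calculation gives an 8.7 kcal/mol reaction energy in electronic energy between the separate, relaxed molecules of the two sides at B3LYP-D3(BJ)/def2-SVP in the gas phase. Next in the same order stands a 16.8 kcal/mol reaction energy in electronic energy between the separate, relaxed molecules of the two sides at M06-2X/6-31G(d)//B3LYP-D3(BJ)/def2-SVP in the gas phase. Then comes an 11.6 kcal/mol reaction energy in electronic energy between the separate, relaxed molecules of the two sides at ωB97X-D/6-311+G(d,p)//B3LYP-D3(BJ)/def2-SVP in the gas phase. The series closes with a 12.5 kcal/mol reaction energy in electronic energy between the separate, relaxed molecules of the two sides at ωB97X-D/def2-SVP//B3LYP-D3(BJ)/def2-SVP in the gas phase.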